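`C1COC(/[CH:7]=[CH:8]\[CH2:6][O:9][C:2]#[N:4])O1`

The ring in which the bonds change runs through six atoms, N4, C2, O9, C6, C8 and C7, in `C1COC(/[CH:7]=[CH:8]\[CH2:6][O:9][C:2]#[N:4])O1>>C1COC([C@@H:7]([N:4]=[C:2]=[O:9])[CH:8]=[CH2:6])O1`. The reactant holds these atoms as an open chain: a cyano group, C2 triple-bonded to N4, sits on O9; O9 sits on the methylene carbon C6; C6 is joined to C8; and C8 carries a (Z) double bond to C7. C7 and C8 each bear one hydrogen. The other group on C7 is a saturated five-membered ring of three carbons and two oxygens, attached through the carbon that stands between the two oxygens. In the reaction N4-C7 forms, joining the nitrogen end of the cyano group to the alkene carbon that bears the ring, and O9-C6 breaks. Along the chain, C6-C8 rises to a double bond, C8-C7 drops to a single bond, C2-O9 rises to a double bond, and N4-C2 drops to a double bond. In the product C7 is a saturated stereocentre bearing N4, C2 carries double bonds to N4 and O9, and C6 is a methylene end.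

We have computed 47 reactions of this reaction's class ourselves and counted them into a card (a summary in numbers, counted over reactions of one class); as drawn, each of them is a [3,3]-sigmatropic rearrangement of an allylic cyanate or thiocyanate to an isocyanate or isothiocyanate; without exception they start from an allyl cyanate. From one of the card's reactions to the next the (Z) group on the end carbon of the allyl part of the cyanate changes; nothing else that is drawn differs among them. The level is ωB97M-V/def2-TZVP//B3LYP-D3(BJ)/def2-SVP in the gas phase, the energies are electronic, and a barrier counts from the minimum at the reactant end of the path. Half of the card's barriers lie under 18.9 kcal/mol, half over it; the middle eight tenths reach from 13.8 kcal/mol to 21.0 kcal/mol. The card checks itself: one member is left out and estimated by the median of the rest, and so each in turn; the mean miss is 1.7 kcal/mol, and for 70% of the members the estimate comes within two kcal/mol. The estimate for this reaction is 18.9 kcal/mol: the median of the members beside it. Computed, this reaction's barrier comes to 20.8 kcal/mol. Held against the range that eight in ten of the card's barriers fill, this barrier lies inside it. At 1.9 kcal/mol too low, the estimate's miss is about as large as the card's mean error of 1.7 kcal/mol. At the saddle point, for N4-C7 eight of ten of the card's reactions have 2.42 Å to 2.66 Å, the card estimates 2.52 Å, and the calculation gives 2.47 Å; for O9-C6 eight of ten of the card's reactions have 2.02 Å to 2.08 Å, the card estimates 2.04 Å, and the calculation gives 2.02 Å.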